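`C[C:4](=[O:3])[C:10](C1CCC1)=[C:8]=[O:6].C[C:1]#[CH:7]`

We have two bonds to make, O3-C1 and C8-C7, and none to break, in this reaction on the board: `C[C:4](=[O:3])[C:10](C1CCC1)=[C:8]=[O:6].C[C:1]#[CH:7]>>C[c:4]1[o:3][c:1](C)[cH:7][c:8](=[O:6])[c:10]1C1CCC1`. The step drawn here, read from left to right, is a [4+2] cycloaddition of an alpha-oxoketene with an alkyne to a 4H-pyran-4-one.

Let us read the left side slowly. In the ketene, C8 is the central carbon, doubly bonded to O6 and to C10. C10 carries the cyclobutyl ring and is joined to C4, and C4 carries a methyl group and the carbonyl oxygen O3. In the alkyne, C1 carries the methyl group and C7 carries the hydrogen. So the chain O3, C4, C10, C8 has two open ends, and the alkyne bridges them: O3 goes to C1, and C8 goes to C7. The ring of the product has six atoms, one of them oxygen.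

More has to shift around that ring on the drawing. C4-C10 gains double-bond character, O3-C4 drops to a single bond, C10-C8 drops to a single bond, and C1-C7 drops from a triple to a double bond. On the right, C8 bears O6 as a carbonyl oxygen, C4 carries its methyl group and C10 carries the cyclobutyl ring.

Two conventions go on the board now. Unless something else is named, an energy here is an electronic energy at B3LYP-D3(BJ)/def2-SVP in the gas phase, and a barrier is counted from the complex of the two partners. Bond orders are Wiberg bond orders in the IAO basis and charges are IAO charges.

We fix our eyes on O3-C1 and C8-C7. At 2% of the stretch of the path in which the bonds change the electronic energy at B3LYP-D3(BJ)/def2-SVP in the gas phase is 14.4 kcal/mol above the complex of the two partners, with O3-C1 at 2.56 Å (bond order 0.02), C8-C7 at 2.43 Å (0.10).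

Where does the transition state lie? The transition state comes at 31% of the stretch of the path in which the bonds change.

How high does the path stand there? The calculation gives a barrier in electronic energy above the complex of the two partners at B3LYP-D3(BJ)/def2-SVP in the gas phase that comes to 20.4 kcal/mol. Beside it stands a barrier in electronic energy above the complex of the two partners at ωB97M-V/def2-TZVP//B3LYP-D3(BJ)/def2-SVP in the gas phase that comes to 26.2 kcal/mol.

How far have the two forming bonds come at that point? The two forming bonds have made 23% of their change in bond order at the transition state, on average: by that measure (under 40% early, over 60% late) it is early; where it lies on the way, in per cent of the stretch, is another measure.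

Do O3-C1 and C8-C7 change together, or one after the other? Along the path O3-C1 lags behind C8-C7.

Where does each of them reach the midpoint of its change? C8-C7 reaches half of its change at 40% of the stretch of the path in which the bonds change, and O3-C1 reaches half of its change at 63% of that stretch. The path has a single stage.

Now we look again at O3-C1 and C8-C7. At 77% of the stretch of the path in which the bonds change the electronic energy at B3LYP-D3(BJ)/def2-SVP in the gas phase is 12.4 kcal/mol below the complex of the two partners, with O3-C1 at 1.79 Å (bond order 0.73), C8-C7 at 1.54 Å (0.96). At 77% of that stretch the path is not yet at its end: the energy there lies 47.1 kcal/mol above the minimum at the product end of the path. In the calculation the step has a reaction energy of -59.5 kcal/mol in electronic energy between the minima at the two ends of the path at B3LYP-D3(BJ)/def2-SVP in the gas phase.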